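Student: What happens in `O=[C:4]=[NH:5].C[C:6](OO)([OH:2])[CH3:9]>>O=[C:4]([NH2:5])[CH3:9].C[C:6](OO)=[O:2]`, and how sure can I be of its barrier?

Tutor: This step has four bonds to deal with: C9-C4 and N5-H2 have to be made, C6-C9 and O2-H2 have to be broken. By its class are meant the steps of two public data sets, computed anew, that share its pattern of bonds formed, broken and changed in order between the same elements. Now the molecules. One is isocyanic acid, a chain of three heavy atoms: C4 stands in the middle, double-bonded to an oxygen on one side and to N5 on the other, and N5 carries one hydrogen. The other molecule has C6 at its centre. C6 bears four groups: an unlabelled methyl group, the methyl group of C9, the hydroxyl group of O2 and H2, and a hydroperoxy group, a chain of two oxygens ending in a hydrogen. Two things travel, and both pass from this molecule to isocyanic acid. The methyl group of C9 passes from C6 to C4, so C6-C9 breaks and C9-C4 forms. H2 passes from O2 to N5, so O2-H2 breaks and N5-H2 forms. Two further bonds change in order: C4-N5 drops to a single bond, and C6-O2 rises to a double bond. At the saddle point the reacting atoms form a ring of six atoms: C6, C9, C4, N5, H2 and O2. In the products, C4 bears the methyl group, its oxygen and N5, which now holds two hydrogens: this is acetamide. C6 bears O2 as a carbonyl oxygen, its unlabelled methyl group and the hydroperoxy group: this is peracetic acid.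

Gas phase, electronic energies, barriers from the separated molecules; the geometries come from B3LYP-D3(BJ)/def2-SVP. At B3LYP/def2-SVP this step's barrier is 62.4 kcal/mol, at B3LYP-D3(BJ)/def2-SVP 56.2 kcal/mol: a move by -6.2 kcal/mol. Over 130 steps of the class, computed alike, that change has a median of -6.7 kcal/mol; its middle eight tenths run from -8.1 kcal/mol to -5.5 kcal/mol: this step lies inside that span. Add the class's median to a barrier at B3LYP/def2-SVP: in eight of ten or more of these steps the sum lay within 1.4 kcal/mol of the barrier at B3LYP-D3(BJ)/def2-SVP; on a next step of the class allow for as much. For this step the sum is 55.7 kcal/mol and the barrier at B3LYP-D3(BJ)/def2-SVP 56.2 kcal/mol: 0.5 kcal/mol apart, within the allowance; taken as it is, the barrier at B3LYP/def2-SVP misses that at B3LYP-D3(BJ)/def2-SVP by 6.2 kcal/mol; this step is one of the 130 steps counted.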